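Read off the drawing of `CC(C)(C)[S:2][O:6][CH2:8][C:1]#[C:5]CC#N>>CC(C)(C)[S@:2](=[O:6])[C:5](CC#N)=[C:1]=[CH2:8]`, a tert-butyl group sits on S2, a cyanomethyl group sits on C5, and C8 is a methylene carbon between O6 and the alkyne carbon C1.

As drawn, from left to right, this step is a [2,3]-sigmatropic rearrangement of a propargylic sulfenate to an allenyl sulfoxide.

The left side is a single molecule, the propargylic sulfenate: S2 and O6 are joined by a single bond, and C1 and C5 are the two ends of a carbon-carbon triple bond. The right side is also a single molecule, the allenyl sulfoxide, in which C5, C1 and C8 make up the allene, with C8 as its methylene end and C5 as its substituted end. C5-S2 forms, a new bond from the sulfur to the alkyne carbon that bears the substituent. C8-O6 breaks, and the oxygen is cut from the carbon chain. The other drawn changes are changes of bond order. O6-S2 rises to a double bond, which is the sulfinyl group of the product. C1-C8 rises to a double bond. C5-C1, a triple bond on the left, is a double bond on the right. At the transition state the reacting atoms S2, O6, C8, C1 and C5 form a ring of five atoms. On the right S2 is drawn as a stereocentre with one configuration; the left side has no stereocentre.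

In this class one molecule becomes another; the geometries, the harmonic frequencies and the energies all come from one level, B3LYP-D3(BJ)/def2-SVP in the gas phase; both reaction energies are taken between the reactant and the product, each at its lowest located minimum, the reactant side's energy being taken off the product side's. This step's reaction energy is -0.2 kcal/mol in electronic energy and -1.3 kcal/mol with zero-point energy: a correction of -1.1 kcal/mol. With the count of molecules unchanged no vibration is won from free motion or lost to it; each vibration holds zero-point energy even at absolute zero, and the correction comes from how stiff the vibrations are on either side. Leaving the class aside and counting all 17,607 computed steps in which one molecule becomes another, none larger than 26 non-hydrogen atoms, the median of the corrections is 0.0 kcal/mol and four in five fall between -0.9 kcal/mol and +1.9 kcal/mol; for any such step of a class not counted here the rule by the count of molecules lets the electronic reaction energy stand as the estimate; margin 1.9 kcal/mol. -1.0 kcal/mol is the median correction of 138 counted steps of this one class; four in five of them lie from -1.2 kcal/mol to -0.3 kcal/mol; this step's own correction lies inside that range. The class's rule gives a further step's reaction energy with zero-point energy as its electronic reaction energy less 1.0 kcal/mol, and its margin is 0.7 kcal/mol, and at least four in five of the counted corrections lie that near the median; what the margin covers is the correction's spread, not the error of a reaction energy; a class whose margin is over half of its median (0.7 kcal/mol on 1.0 kcal/mol) settles the correction's sign in four cases of five and leaves its size between -1.2 kcal/mol and -0.3 kcal/mol: the sign carries over, the amount does not. This step by the count of molecules: -0.2 kcal/mol unchanged, against -1.3 kcal/mol from the calculation, a gap of 1.1 kcal/mol, inside the count's margin of 1.9 kcal/mol. By the class's median, -0.2 kcal/mol less 1.0 kcal/mol, the estimate for this step is -1.2 kcal/mol: a gap of 0.1 kcal/mol to the computed -1.3 kcal/mol, inside the class's margin of 0.7 kcal/mol; the nearer estimate is the class's.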